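The forecaster thought first of a fragmentation in which everything moves at once. Let us put the reactant on the board, `[H]/[N:8]=[C:9](\N)[C:2](/C=C\C)=[CH2:6]`, and read what has to happen. H6 sits on the terminal carbon C6. The imine nitrogen N8 is bonded to C9, and C9 is bonded to C2. In the drawn products, `[NH2+]=[C-:9][NH2:8]` and `C/C=C\[C:2]#[CH:6]`, C6-H6 breaks, N8-H6 forms and C9-C2 breaks. What leaves is a fragment whose carbon C9 carries two nitrogen atoms and a formal negative charge, and what stays is a chain with a triple bond between C2 and C6. The reacting atoms N8, C9, C2, C6 and H6 close a ring of five atoms at the transition state.

Now the reasoning from the structures alone. The forecaster judged such a small ring to be an awkward arrangement for passing a hydrogen across. It reasoned that the hydrogen would have to reach a lone pair on nitrogen lying roughly in the molecular plane, so that the two parts of the molecule would have to twist toward each other. The forecaster argued that trading the bonds of the reactant for those of the products, with a divalent carbon left over, should cost a great deal of energy. It thought that the two amino groups on C9 would soften this cost and that the transition state could already share in that help. The barrier was expected to lie above the products by a clear margin. The forecaster concluded that a transition state on such a costly path should look like the products. It pictured the bond from carbon to hydrogen as stretched, and it expected the bond from nitrogen to hydrogen to be mostly made. The hydrogen should then stand closer to nitrogen than to carbon.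

We turn to the optimised saddle point, and we start with the hydrogen in flight. On the nitrogen side, the geometry shows an N8-H6 distance of 1.05 Å at the transition state, against an N8-H6 distance of 1.01 Å at the product end of the path. The blind forecast of 1.27 Å for N8-H6 at the transition state was 0.22 Å too long. On the carbon side we begin from a C6-H6 distance of 1.09 Å at the reactant end of the path, and the saddle point has a C6-H6 distance of 1.96 Å at the transition state. For this second length, the forecast of 1.42 Å for C6-H6 was 0.54 Å too short. The remaining bond of the skeleton goes from a C9-C2 distance of 1.51 Å at the reactant end of the path to a C9-C2 distance of 2.25 Å at the transition state.

How far has each bond come? One convention before we answer: the bond orders are of Wiberg's kind, in the IAO basis and the charges are IAO charges, at B3LYP-D3(BJ)/def2-SVP. For the hydrogen transfer, C6-H6 has made 90% of its change in bond order at the transition state, and N8-H6 has made 88% of its change in bond order. For the carbon skeleton, C9-C2 has made 71% of its change in bond order. We also note that the bond order of C9-C2 at the transition state, 0.28, is larger than that of C6-H6, 0.11. Between C2 and C6 the analysis has a C2-C6 bond order of 2.49 at the transition state, and between C9 and N8 it has a C9-N8 bond order of 1.53. Over the whole set, on average the three forming and breaking bonds stand at 83% of their change in bond order. As to where the saddle point lies on the path, the blind forecast that the transition state would be late holds: this is a late transition state.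

That leaves the height of the climb. Here we fix our terms: what follows is electronic energy at ωB97M-V/def2-TZVP on geometries from B3LYP-D3(BJ)/def2-SVP in the gas phase wherever nothing else is named, with each barrier counted from the minimum at the reactant end of the path. The fragmentation comes with a reaction energy in electronic energy between the minima at the two ends of the path at ωB97M-V/def2-TZVP//B3LYP-D3(BJ)/def2-SVP in the gas phase that comes to 54.8 kcal/mol. Two other functionals can be asked on the way. One returns a 75.3 kcal/mol barrier in electronic energy above the minimum at the reactant end of the path at B3LYP-D3(BJ)/def2-SVP in the gas phase. The other returns a 76.4 kcal/mol barrier in electronic energy above the minimum at the reactant end of the path at M06-2X/def2-TZVP//B3LYP-D3(BJ)/def2-SVP in the gas phase. Our reference calculation finds a 76.6 kcal/mol barrier in electronic energy above the minimum at the reactant end of the path at ωB97M-V/def2-TZVP//B3LYP-D3(BJ)/def2-SVP in the gas phase. On this height, the blind forecast of 58.0 kcal/mol for the barrier in electronic energy above the minimum at the reactant end of the path at ωB97M-V/def2-TZVP//B3LYP-D3(BJ)/def2-SVP in the gas phase was 18.6 kcal/mol too low.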